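I start with what is drawn. One partner is `C/[N+:9]([CH2-:8])=[CH:6]/C#N`. N9 carries a formal positive charge and a methyl group. On one side of it sits C8, a methylene end with the formal negative charge. On the other side sits C6, double-bonded to N9 as drawn, bearing one hydrogen and a cyano group. The other partner is `Br[C:1]#[CH:7]`. C1 holds the bromine. C7 holds the only hydrogen. A triple bond joins them.

Now the product, `C[N:9]1[CH2:8][C:1](Br)=[CH:7][C@H:6]1C#N`. I read a five-membered ring there: N9, C8, C1, C7, C6. So I know the pairing. The cyano-bearing carbon meets the hydrogen-bearing alkyne carbon, and C6-C7 forms. The methylene end meets the bromine-bearing carbon, and C8-C1 forms. Two new bonds, and the ring is closed. The bromine ends up on the ring's double bond. The cyano group ends up on a ring carbon next to nitrogen.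

I commit to that as the step. Now I need an energy, and an energy needs a convention. For what comes next, the level is B3LYP-D3(BJ)/def2-SVP in the gas phase and the energies are given in electronic energy, unless something else is named; a barrier is counted from the separated molecules. The saddle point and the minima on both sides were optimised there. Every other level is a single point on those same geometries.

What is open? How high is the barrier? How far does the number differ when I keep the geometries and change only the level?

I take the shifts one by one, starting with the level that shares its functional name with the geometry's own. In electronic energy in the gas phase, the change from B3LYP-D3(BJ)/def2-SVP to B3LYP/6-31G(d)//B3LYP-D3(BJ)/def2-SVP raises the barrier, counted from the separated molecules, by 5.7 kcal/mol (this shift includes the effect of dropping the dispersion correction).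

Same basis set, next functional name. In electronic energy in the gas phase, the change from B3LYP-D3(BJ)/def2-SVP to M06-2X/6-31G(d)//B3LYP-D3(BJ)/def2-SVP moves the barrier, counted from the separated molecules, by 0.4 kcal/mol, which counts as about the same.

Same functional name, next basis set. In electronic energy in the gas phase, the change from B3LYP-D3(BJ)/def2-SVP to M06-2X/def2-TZVP//B3LYP-D3(BJ)/def2-SVP raises the barrier, counted from the separated molecules, by 3.3 kcal/mol.

I stay with that basis set for the two levels left. In electronic energy in the gas phase, the change from B3LYP-D3(BJ)/def2-SVP to ωB97M-V/def2-TZVP//B3LYP-D3(BJ)/def2-SVP raises the barrier, counted from the separated molecules, by 2.6 kcal/mol.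

One to go. In electronic energy in the gas phase, the change from B3LYP-D3(BJ)/def2-SVP to ωB97X-D/def2-TZVP//B3LYP-D3(BJ)/def2-SVP raises the barrier, counted from the separated molecules, by 4.5 kcal/mol.

Those are the shifts. Now I want the barriers themselves, in the same order of levels, side by side. In the calculation, on the geometries optimised at B3LYP-D3(BJ)/def2-SVP, the saddle point's and those of the minima on both sides, the barrier in electronic energy above the separated molecules in the gas phase comes to 0.3 kcal/mol at B3LYP-D3(BJ)/def2-SVP, 5.9 kcal/mol at B3LYP/6-31G(d), 0.7 kcal/mol at M06-2X/6-31G(d), 3.5 kcal/mol at M06-2X/def2-TZVP, 2.9 kcal/mol at ωB97M-V/def2-TZVP and 4.8 kcal/mol at ωB97X-D/def2-TZVP.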